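`CC[C:9](CC=O)([CH2:3]C)[S@@:6](C)=[O:1]>>CC/[C:9](CC=O)=[CH:3]\C.C[S:6][OH:1]`

`CC[C:9](CC#N)([CH2:3]C)[S@:6](C)=[O:1]>>CC/[C:9](CC#N)=[CH:3]\C.C[S:6][OH:1]`

Read from left to right, both reactions drawn here are of one class: each is a sulfoxide syn elimination.

Both the formyl member and the cyano member start from a sulfoxide built on the same frame. Sulfur S6 carries a methyl group, is double-bonded to O1 and is bonded to the quaternary carbon C9. C9 also bears two ethyl groups and a third chain that begins with a methylene carbon. C3 is the methylene carbon of one ethyl group; it carries a methyl group and H3. In both members the same bonds change: H3-O1 forms, H3-C3 breaks, C9-S6 breaks, S6-O1 drops to a single bond, and C3-C9 rises to a double bond. The group that is changed stands at the end of the third chain: a formyl group in the formyl member, a cyano group in the cyano member. It lies on none of the reacting atoms and next to none of them; one methylene carbon separates it from C9. Each member gives two products. One is an alkene with its double bond between C3 and C9, where C3 carries the methyl group and C9 carries the remaining ethyl group and the methylene carbon with the changed group. The other, the same in both members, is methanesulfenic acid, in which S6 bears the methyl group and O1, and O1 bears the former H3.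

At 1.0 kcal/mol or less a gap counts as too close to call; the barriers are given in electronic energy, all of them at B3LYP-D3(BJ)/def2-SVP; for either member a barrier is the height above the reactant at its lowest located minimum; each structure is the one optimised in the gas phase, with the solvent model added by a single-point calculation. In the gas phase the calculation gives 20.9 kcal/mol for the formyl member and 22.0 kcal/mol for the cyano member; between the two lies a gap of 1.1 kcal/mol, the formyl member being the lower. The formyl member's barrier stands at 23.1 kcal/mol and the cyano member's at 22.7 kcal/mol in a conductor-like polarizable continuum model of acetonitrile: 0.4 kcal/mol apart, and so too close to call. Between the gas phase and the conductor-like model of acetonitrile the two barriers move by +2.2 kcal/mol (the formyl member) and +0.7 kcal/mol (the cyano member); the cyano member's barrier less the formyl member's makes a gap of +1.1 kcal/mol before the change and of -0.4 kcal/mol after, a move of 1.5 kcal/mol. For the 71 pairs counted in this class, which 85 reactions make up, 1.8 kcal/mol is the median size of a barrier's move and 0.5 kcal/mol that of a gap's; eight of ten gaps move by 1.4 kcal/mol or less; of the 41 pairs whose gap is called in the gas phase, the order in the conductor-like model of acetonitrile is the same in 33, the reverse in 1 and too close to call in 7; this pair is among those counted. With a further pair of the class in view, the gap in the conductor-like model of acetonitrile is usually found within 1.4 kcal/mol of the gap in the gas phase; a barrier by itself moves by 1.8 kcal/mol in the median, at least twice as far as a gap (0.5 kcal/mol); these numbers are on the change of medium alone, not on how true the continuum model is. This pair's own move of the gap, 1.5 kcal/mol, lies beyond the 1.4 kcal/mol that covers eight cases of ten; the order of the two is called in the gas phase and too close to call in the conductor-like model of acetonitrile.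

How often such an estimate holds was counted on some computed cases of the class; for further cases it may hold less often.

With the geometries unchanged, a better level, ωB97M-V/def2-TZVP, gives gas-phase barriers of 33.1 kcal/mol for the formyl member and 34.1 kcal/mol for the cyano member.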